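`O=[C:8]=[CH:9]Br.CC(C)(C)OC[CH:3]=[O:1]>>CC(C)(C)OC[C@@H:3]1[C@@H:9](Br)[C:8](=O)[O:1]1`

`O=[C:8]=[CH:9]F.CC(C)(C)OC[CH:3]=[O:1]>>CC(C)(C)OC[C@H:3]1[C@H:9](F)[C:8](=O)[O:1]1`

As drawn, from left to right, either reaction is a [2+2] cycloaddition of a ketene with a carbonyl compound to a beta-lactone.

Same in the bromo member and the fluoro member: the aldehyde, a tert-butoxy group on a methylene joined to the carbonyl carbon C3, with O1 as its carbonyl oxygen. Same too: the ketene frame, central carbon C8 with its own oxygen, double-bonded to C9, and C9 carrying one hydrogen. Two bonds form in each reaction: C9-C3 and C8-O1. C9-C8 drops to a single bond, and C3-O1 drops to a single bond. Nothing leaves; every atom of both partners ends up in the product.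

The one group that changes is the halogen on C9: bromine in the bromo member, fluorine in the fluoro member. It sits directly on a reacting atom: C9 is the carbon that takes on the new bond to C3, and C8 is its neighbour.

Each product is a four-membered lactone ring made of O1, C8, C9 and C3. C8 keeps its oxygen as the ring's carbonyl, C9 holds the halogen and its hydrogen, and C3 holds the tert-butoxymethyl arm, with a configuration drawn at both C3 and C9.

The barriers are given in electronic energy, all of them at B3LYP-D3(BJ)/def2-SVP; the two barriers have the same kind of zero: the separated molecules; at 1.0 kcal/mol or less a gap counts as too close to call; each structure is the one optimised in the gas phase, with the solvent model added by a single-point calculation.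

In the gas phase, the bromo member has a barrier of 14.0 kcal/mol and the fluoro member one of 7.3 kcal/mol; the gap is 6.7 kcal/mol, and the lower barrier is the fluoro member's.

The bromo member comes to a barrier of 13.2 kcal/mol in a conductor-like polarizable continuum model of toluene, the fluoro member to one of 7.0 kcal/mol, a gap of 6.2 kcal/mol with the fluoro member as the lower.

Set against the gas phase, the conductor-like model of toluene moves the bromo member's barrier by -0.8 kcal/mol and the fluoro member's by -0.3 kcal/mol; the gap between the two, counted as the fluoro member's barrier less the bromo member's, changes from -6.7 kcal/mol to -6.2 kcal/mol, by 0.5 kcal/mol.

Across 458 counted pairs of 356 reactions in this class, the median size of a barrier's move is 0.5 kcal/mol, that of a gap's move 0.3 kcal/mol; 0.7 kcal/mol or less is the move of eight gaps in ten; the order that is called in the gas phase, in 335 pairs, stands in the conductor-like model of toluene in 318, is turned round in none and is too close to call in 17; this pair is one of those counted.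

With a further pair of the class in view, the gap in the conductor-like model of toluene is usually found within 0.7 kcal/mol of the gap in the gas phase; a barrier by itself moves by 0.5 kcal/mol in the median, more than a gap (0.3 kcal/mol) but less than twice as far; how true the continuum model is lies outside these numbers.

For this pair the gap's move is 0.5 kcal/mol: within the 0.7 kcal/mol that covers eight cases of ten; and the order stands: the lower barrier is the fluoro member's in the gas phase and in the conductor-like model of toluene.

How often such an estimate holds was counted on some computed cases of the class; for further cases it may hold less often.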